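I start with what is drawn. Here is the tert-butyl case: `CC(C)(C)[C@H:2]([CH:3]=[CH2:8])[N+:9](C)(C)[O-:5]>>CC(C)(C)/[CH:2]=[CH:3]/[CH2:8][O:5][N:9](C)C`. C2 carries the tert-butyl group, one hydrogen, the vinyl carbon C3 and the nitrogen N9. N9 carries two methyl groups and the oxygen O5. Here is the ethyl case: `CC[C@H:2]([CH:3]=[CH2:8])[N+:9](C)(C)[O-:5]>>CC/[CH:2]=[CH:3]/[CH2:8][O:5][N:9](C)C`. I see one difference: the group on C2. Now I mark the changes. C8-O5 forms. C2-N9 breaks. C3-C2 rises to a double bond. C8-C3 drops to a single bond. C2 is one end of the breaking bond, and it also bears the varied group. The change sits right on a reacting atom.

What would one expect from that? The forecaster reasoned that tert-butyl beside N9 would hold the reactant at a higher energy than ethyl. It reasoned that stretching C2-N9 and flattening C2 would give that energy back by the transition state. The forecaster expected the tert-butyl group to support the new alkene at C2 through electron donation. Ethyl should offer less of both effects. The forecaster concluded that the tert-butyl member should have the lower barrier, and it judged how wide the gap would be.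

I need a convention for energies: unless something else is named, barriers are counted from the reactant at its lowest located minimum and given in electronic energy, in the gas phase, at ωB97M-V/def2-TZVP//B3LYP-D3(BJ)/def2-SVP. On direction, the blind forecast that the tert-butyl member would have the lower barrier holds: the barrier in electronic energy above the reactant at its lowest located minimum at ωB97M-V/def2-TZVP//B3LYP-D3(BJ)/def2-SVP in the gas phase for the tert-butyl member, 16.0 kcal/mol, is lower than that for the ethyl member, 21.1 kcal/mol. For the gap itself, the barrier in electronic energy above the reactant at its lowest located minimum at ωB97M-V/def2-TZVP//B3LYP-D3(BJ)/def2-SVP in the gas phase of the tert-butyl member lies 5.1 kcal/mol below that of the ethyl member. The blind forecast of 1.5 kcal/mol for the gap by which the tert-butyl member would lie below the other, both barriers taken in electronic energy above the reactant at its lowest located minimum at ωB97M-V/def2-TZVP//B3LYP-D3(BJ)/def2-SVP in the gas phase, came out 3.6 kcal/mol too small.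

Now I look inside each transition state. I fix my terms for that: by bond order is meant the Wiberg bond order in the IAO basis, by charge the IAO charge, at B3LYP-D3(BJ)/def2-SVP. The varied group stands on C2. The bond to ask about next is C2-N9. C2-N9 at the transition state of the tert-butyl member, 1.95 Å, is shorter than that bond at the transition state of the ethyl member, 2.13 Å. I turn to the other end, where C8 meets O5. C8-O5 at the transition state of the ethyl member, 2.26 Å, is shorter than that bond at the transition state of the tert-butyl member, 2.55 Å.

How do the two bonds stand within each member? I take tert-butyl, then ethyl. At the transition state of the tert-butyl member, C8-O5 is less advanced than C2-N9. At the transition state of the ethyl member, C2-N9 is further along than C8-O5. Where does each saddle point lie on the path? The transition state of the tert-butyl member is early. The transition state of the ethyl member is central.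

I go on to the end of the step. The reaction energy in electronic energy between the reactant and the product, each at its lowest located minimum at ωB97M-V/def2-TZVP//B3LYP-D3(BJ)/def2-SVP in the gas phase for the tert-butyl member, -19.6 kcal/mol, is lower than that for the ethyl member, -13.0 kcal/mol. One more look at the two barriers: the barrier in electronic energy above the reactant at its lowest located minimum at B3LYP-D3(BJ)/def2-SVP in the gas phase for the ethyl member, 10.6 kcal/mol, and that for the tert-butyl member, 9.6 kcal/mol, are about the same.

Last come the charges. I take C2, then O5, then N9. The charge on C2 at the transition state of the ethyl member, -0.09 e, and that at the transition state of the tert-butyl member, -0.09 e, are about the same. The charge on O5 at the transition state of the tert-butyl member, -0.56 e, is more negative than that at the transition state of the ethyl member, -0.49 e. The charge on N9 at the transition state of the tert-butyl member, 0.23 e, is more positive than that at the transition state of the ethyl member, 0.17 e. Does the charge on N9 at the transition state go along with the barrier here?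

In this pair the lower barrier in electronic energy above the reactant at its lowest located minimum at ωB97M-V/def2-TZVP//B3LYP-D3(BJ)/def2-SVP in the gas phase goes with the more positive charge on N9 at the transition state.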